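A: On first seeing `C/[CH:7]=[N:2]/[NH:3][CH2:4][C:8]#N` and `[CH2-:4]/[NH+:3]=[N:2]\[C@H:7](C)[C:8]#N`, the forecaster thought of the step as a cyano group moving within one molecule. As drawn, C4-C8 breaks and C7-C8 forms, while N3 and N2 link the carbon that gives up the group to the carbon that receives it.

B: And what is left where the group was?

A: The drawn product answers that. C4 carries a formal negative charge, N3 a formal positive one, and C7 now bears the methyl group and the cyano group. The forecaster reasoned that separated charges with nothing around to screen them should make the product costly. It expected the step to run strongly against the energy.

B: How did that lead to a picture of the saddle point?

A: The forecaster argued that a transition state on such a path should look like the charge-separated product, so it expected a late one. It pictured the cyano carbon bridging across the two nitrogens, and it expected both partial bonds to be long and weak. The breaking bond should already be very stretched. The forming bond was expected to be still somewhat long, though the shorter of the two.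

B: Did it see anything helping the migration?

A: The forecaster thought the cyano carbon could carry some negative charge on the way across, and that this would keep the barrier from being worse. Even so, it expected a very high barrier.

B: Then to the calculation, geometry to begin with. What connects the two minima?

A: The path runs in one stage, and the saddle point has a single imaginary frequency of 447i cm-1. The new bond starts the tour: the optimised structure shows a C7-C8 distance of 1.61 Å at the transition state, set against a C7-C8 distance of 1.49 Å at the product end of the path. The blind forecast of 2.00 Å for C7-C8 at the transition state came out 0.39 Å too long.

B: Now the bond that the cyano group leaves.

A: It begins from a C4-C8 distance of 1.48 Å at the reactant end of the path, and the saddle point has a C4-C8 distance of 1.91 Å at the transition state. For this second distance, the forecast of 2.20 Å for C4-C8 came out 0.29 Å too long.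

B: Lengths are one yardstick. What do the bond orders say?

A: A word on terms: by bond order is meant the Wiberg bond order in the IAO basis, by charge the IAO charge, at B3LYP-D3(BJ)/def2-SVP. On that scale C7-C8 stands at 82% of its change in bond order at the transition state, and C4-C8 stands at 54% of its change in bond order.

B: Which gives an order of events?

A: Along the path C4-C8 lags behind C7-C8. Two of the bonds that only change order can be read beside this: the saddle point has C4-N3 with a bond order of 1.23 at the transition state and C7-N2 with a bond order of 1.15. As drawn, C7-N2 goes from double to single and N2-N3 from single to double, while C4-N3 stays single and changes only in its computed order.

B: What does the imaginary mode itself move?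

A: Of the stretching of the two forming and breaking bonds in the imaginary mode, C4-C8 makes up 93%.

B: And averaged over the two bonds, where on the path does the saddle point stand?

A: The two forming and breaking bonds have made 68% of their change in bond order on average at the transition state. On the position, the blind forecast that the transition state would be late holds: the transition state is late.

B: That leaves the energies. What convention applies?

A: Throughout, barriers are counted from the minimum at the reactant end of the path; unless something else is named they are given in electronic energy, in the gas phase, at ωB97M-V/def2-TZVP//B3LYP-D3(BJ)/def2-SVP. Between the two minima the calculation finds a reaction energy of 20.5 kcal/mol in electronic energy between the minima at the two ends of the path at ωB97M-V/def2-TZVP//B3LYP-D3(BJ)/def2-SVP in the gas phase.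

B: Do the functionals differ on the climb?

A: One of them yields a barrier of 40.4 kcal/mol in electronic energy above the minimum at the reactant end of the path at B3LYP-D3(BJ)/def2-SVP in the gas phase. Another puts it at a barrier of 45.0 kcal/mol in electronic energy above the minimum at the reactant end of the path at M06-2X/def2-TZVP//B3LYP-D3(BJ)/def2-SVP in the gas phase.

B: And the reference level?

A: There the climb comes out as a barrier of 44.6 kcal/mol in electronic energy above the minimum at the reactant end of the path at ωB97M-V/def2-TZVP//B3LYP-D3(BJ)/def2-SVP in the gas phase. The blind forecast of 60.0 kcal/mol for the barrier in electronic energy above the minimum at the reactant end of the path at ωB97M-V/def2-TZVP//B3LYP-D3(BJ)/def2-SVP in the gas phase came out 15.4 kcal/mol too high.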